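`CC(C)(C)[C:9]#[N+:1][S-:7].C[C:5]1=[CH:4]C1`

A tert-butyl group sits on C9 of the nitrile sulfide `CC(C)(C)[C:9]#[N+:1][S-:7]`, and a methyl group sits on C5 of the alkene `C[C:5]1=[CH:4]C1`, whose other alkene carbon, C4, carries one hydrogen. The reaction as drawn is `CC(C)(C)[C:9]#[N+:1][S-:7].C[C:5]1=[CH:4]C1>>CC(C)(C)[C:9]1=[N:1][S:7][C@H:4]2C[C@@:5]12C`. The step drawn here, read from left to right, is a 1,3-dipolar cycloaddition of a nitrile sulfide to an alkene. The nitrile sulfide is drawn with a triple bond between C9 and N1, a formal positive charge on N1 and a formal negative charge on S7. The alkene is a three-membered ring with its double bond inside the ring and a methylene carbon as the third ring atom. The product `CC(C)(C)[C:9]1=[N:1][S:7][C@H:4]2C[C@@:5]12C` is a single molecule with no formal charges. Two bonds form: C9-C5 joins the carbon that bears the tert-butyl group to the carbon that bears the methyl group, and S7-C4 joins the sulfur to the alkene carbon that bears hydrogen. The product holds a five-membered ring fused to a three-membered ring, the two rings sharing one bond. That shared bond is C5-C4, which drops to a single bond. The bond C9-N1 is drawn double in the product. C5 is a quaternary carbon on the product side, and C4 and C5 are both drawn as stereocentres there. The two reaction energies told here are taken between the separate, relaxed molecules of the two sides, as the product side's energy less the reactant side's; in this class two molecules become one; geometries, harmonic frequencies and energies are all computed at B3LYP-D3(BJ)/def2-SVP in the gas phase; free energies are for ideal gases at 298.15 K, each species at 1 atm. This step's reaction energy is -65.9 kcal/mol in electronic energy and -47.1 kcal/mol in free energy: a correction of +18.8 kcal/mol. The entropy term alone comes to +15.9 kcal/mol: the product is one molecule where two moved and turned freely, and that motion is now vibration; the rest of the correction, +2.9 kcal/mol, is zero-point energy and thermal enthalpy. Across all classes, over 22,021 computed steps in which two molecules become one (none larger than 28 non-hydrogen atoms), the median correction is +18.1 kcal/mol, four in five from +16.1 kcal/mol to +19.7 kcal/mol; so a step of no known class is estimated by its electronic reaction energy plus 18.1 kcal/mol, with 2.0 kcal/mol as the margin. That margin comes from the classes counted, most of them cycloadditions, and does not hold for every class: many steps that join two molecules add only about 15 kcal/mol. Set apart as this class, 792 counted steps show a median correction of +17.5 kcal/mol, with +16.2 kcal/mol to +18.8 kcal/mol for four in five; this step lies at the upper end of that range. With the class known, add 17.5 kcal/mol to a further step's electronic reaction energy to get the one in free energy, with a margin of 1.3 kcal/mol (how far that range reaches from its median); both margins are on the correction between the two kinds of energy, neither on the level's own error. For this step the count of molecules alone leads to -47.8 kcal/mol, the calculation to -47.1 kcal/mol: a gap of 0.7 kcal/mol, inside the count's margin of 2.0 kcal/mol. With the class's median instead, -65.9 kcal/mol plus 17.5 kcal/mol makes -48.4 kcal/mol, 1.3 kcal/mol away from the computed -47.1 kcal/mol, inside the class's margin of 1.3 kcal/mol; here the coarser rule comes nearer. On the same geometries the more reliable ωB97M-V/def2-TZVP gives this step an electronic reaction energy of -73.2 kcal/mol.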